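`CC(C)(C)Oc1cccc[c:8]1[C:4](=O)[N:1]=[N+:5]=[N-:7]`

Which groups sit at the reacting atoms? C8 is a carbon of a benzene ring, and it carries the carbonyl carbon C4. The ring carbon next to C8 carries the oxygen of a tert-butoxy group. C4 bears a doubly bonded oxygen and N1. N1 opens a chain of three nitrogens: it is doubly bonded to N5, which has a formal positive charge, and N5 is doubly bonded to N7, which has a formal negative charge. The reactant is an acyl azide.

What does the step look like as drawn? Written out with its labels, it is `CC(C)(C)Oc1cccc[c:8]1[C:4](=O)[N:1]=[N+:5]=[N-:7]>>CC(C)(C)Oc1cccc[c:8]1[N:1]=[C:4]=O.[N:5]#[N:7]`.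

As drawn, from left to right, this step is a Curtius rearrangement.

Which bonds are lost? Two bonds break. C8-C4 breaks, and the ring carbon parts from the carbonyl carbon. N1-N5 breaks, and the two end nitrogens leave as a separate molecule.

What takes their place? One bond forms: C8-N1, a new link from the ring to nitrogen. C4-N1 rises to a double bond. The larger product, `CC(C)(C)Oc1cccc[c:8]1[N:1]=[C:4]=O`, is an aryl isocyanate: C8 now bears N1, and C4 bears two double bonds, one to N1 and one to its oxygen. N5-N7 becomes a triple bond in the second product, dinitrogen, `N#N`, which carries no formal charges.

What stays as it was? The benzene ring remains six-membered, and the tert-butoxy group remains on its ring carbon, now beside the isocyanate group. All of the change lies among five atoms: C8, C4, N1, N5 and N7.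

Geometries from B3LYP-D3(BJ)/def2-SVP; on them electronic energies in the gas phase, barriers from the reactant at its lowest located minimum.

From B3LYP/def2-SVP to B3LYP-D3(BJ)/def2-SVP this step's barrier goes from 35.1 kcal/mol to 35.2 kcal/mol: by +0.1 kcal/mol.

Of its class 203 steps are computed alike: for them that move has a median of +0.3 kcal/mol, and eight of ten lie between -0.2 kcal/mol and +0.6 kcal/mol: this step lies inside that span.

The class's median move, +0.3 kcal/mol, is small: what counts on a next step of this class computed alike is the allowance: the barrier at B3LYP/def2-SVP with the median added came within 0.5 kcal/mol of the barrier at B3LYP-D3(BJ)/def2-SVP in eight of ten or more of these steps.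

Held against this step: the sum, 35.4 kcal/mol, lies 0.2 kcal/mol from the barrier at B3LYP-D3(BJ)/def2-SVP, 35.2 kcal/mol: inside the allowance. With the geometries unchanged, a better level, ωB97M-V/def2-TZVP, gives this step a barrier of 26.8 kcal/mol.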